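The bonds to be made and broken in `CCC[C:7]1([N+:6](C)(C)[O-:8])CC[CH2:5]1>>CCC[C:7]1=[CH:5]CC1.C[N:6](C)[OH:8]` are H5-C5 and C7-N6, which break, and H5-O8, which forms. The step drawn here, read from left to right, is a Cope elimination. The left side holds a single molecule, a saturated ring of four carbons with two substituents on one ring carbon. That carbon is C7: it carries a propyl chain and N6 and has no hydrogen. N6 bears two methyl groups and O8, with a formal positive charge on N6 and a formal negative charge on O8. C5 is a ring neighbour of C7, a methylene carbon carrying H5 and one further hydrogen. The right side holds two separate molecules. One is a cyclobutene with the propyl chain on C7, and C5 now carries one hydrogen. The other is a hydroxylamine in which N6 has three bonds, to its two methyl groups and to O8, and O8 carries the former H5. Neither product has a formal charge. H5 passes from C5 to O8, and the loss of C7-N6 parts the nitrogen fragment from the ring. C5-C7 rises to a double bond. A reaction energy is the difference between the separate, relaxed molecules of the two sides; the energies are electronic, in the gas phase; both levels are run on one set of geometries, from B3LYP-D3(BJ)/def2-SVP. This step's reaction energy reads -0.2 kcal/mol at B3LYP/def2-SVP and 10.1 kcal/mol at B3LYP-D3(BJ)/def2-SVP: a shift of +10.3 kcal/mol; so the reaction energy changes sign with the level. Over 81 counted steps of this class, the median shift is +8.3 kcal/mol, with eight of ten between +6.8 kcal/mol and +10.5 kcal/mol; this step, not one of those counted, lies inside that span. As to a further step of the class, its reaction energy at B3LYP/def2-SVP plus 8.3 kcal/mol stands for the one at B3LYP-D3(BJ)/def2-SVP, with a margin of 2.2 kcal/mol, that span's farthest reach from its median; what the margin covers is the shift's spread among the counted steps, not the error of either level. This step by the rule: -0.2 kcal/mol plus 8.3 kcal/mol comes to 8.1 kcal/mol; at B3LYP-D3(BJ)/def2-SVP the calculation gives 10.1 kcal/mol, a gap of 2.0 kcal/mol, inside the margin; taken over unchanged, the value at B3LYP/def2-SVP would lie 10.3 kcal/mol from the one at B3LYP-D3(BJ)/def2-SVP.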